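Study notes on one step, groups first, as drawn: `COC(=O)[C:3]1=[C:2](O[Si](C)(C)C)[O:9][C:7](=[O:5])[C:8]1=[O:10]>>COC(=O)[C:3]([C:2](O[Si](C)(C)C)=[O:9])=[C:8]=[O:10].[C-:7]#[O+:5]`.

C3 holds the methyl ester group and C2 holds the trimethylsilyloxy group. C7 carries O5 as a doubly bonded oxygen, and C8 carries O10 the same way. The left side is one molecule, `COC(=O)[C:3]1=[C:2](O[Si](C)(C)C)[O:9][C:7](=[O:5])[C:8]1=[O:10]`, a single five-membered ring with one ring oxygen. In that ring, C3 and C2 are joined by the drawn double bond, O9 bridges C2 and C7, and C7 is joined to C8, which closes back onto C3.

As drawn, from left to right, this step is a loss of carbon monoxide from a furan-2,3-dione to an alpha-oxoketene.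

The right side is two molecules, `COC(=O)[C:3](=[C:8]=[O:10])[C:2](=[O:9])O[Si](C)(C)C` and `[C-:7]#[O+:5]`. Two bonds break: O9-C7 and C7-C8. No new connection between atoms appears on the product side, and the ring is gone. C7 leaves with O5 as carbon monoxide: C7-O5 rises to a triple bond, with a formal negative charge on C7 and a formal positive charge on O5. The other product is open-chain. O9-C2 rises to a double bond, which makes C2 the carbonyl carbon of a silyl ester. C3-C2 drops to a single bond. C8-C3 rises to a double bond, and C8 now has two neighbours, C3 and O10, each joined to it by a double bond. That is the ketene unit, and C3 is its substituted end, bearing both ester carbons.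

All energies are electronic energies in the gas phase; one set of geometries, optimised at B3LYP-D3(BJ)/def2-SVP, serves both levels; a reaction energy is the difference between the separate, relaxed molecules of the two sides. The reaction energy of this step is 9.8 kcal/mol at B3LYP/def2-SVP, 12.9 kcal/mol at B3LYP-D3(BJ)/def2-SVP, a shift of +3.1 kcal/mol. Among the 350 steps counted for this class, the shift has its median at +3.0 kcal/mol; +2.6 kcal/mol to +3.2 kcal/mol holds eight of ten; this step, one of those counted, lies inside that span. For a further step in this class, the class's rule gives its reaction energy at B3LYP-D3(BJ)/def2-SVP as the one at B3LYP/def2-SVP plus 3.0 kcal/mol, with a margin of 0.4 kcal/mol, as far as that span reaches from the median; such a margin covers the move from one level to the other and says nothing of the error left at the second. For this step the rule yields 9.8 kcal/mol plus 3.0 kcal/mol, that is 12.8 kcal/mol; the value computed at B3LYP-D3(BJ)/def2-SVP is 12.9 kcal/mol, a gap of 0.1 kcal/mol, inside the margin. This step's reaction energy is better taken from ωB97M-V/def2-TZVP, which on the same geometries gives +5.2 kcal/mol.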